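Start with what the drawing allows anyone to check: `C[Se:4]c1cc(F)cc(F)c1.C1CC1[C:8](=[O:3])[O:2][OH:9]>>C[Se@@:4](c1cc(F)cc(F)c1)=[O:9].C1CC1[C:8]([OH:3])=[O:2]`. Se4 carries a methyl group and a benzene ring with two fluorine atoms. O9 carries H9 and is bonded to O2, and O2 stands on C8, which also holds the carbonyl oxygen O3 and a cyclopropyl group. Which bonds have to change? Se4-O9 forms and H9-O3 forms, while O9-O2 breaks and O9-H9 breaks. O2-C8 gains double-bond character and C8-O3 drops to a single bond. As drawn, from left to right, this step is an oxidation of a selenide to the selenoxide by a peracid.

The drawing stops there, and a sceptic asks where the structures behind any energy came from. The saddle point and the minima on both sides were optimised at B3LYP-D3(BJ)/def2-SVP in gas phase; every other level is a single point on those geometries. How far does the barrier differ from one level to another? And how far does the reaction energy differ? Unless something else is named, an energy here is an electronic energy at B3LYP-D3(BJ)/def2-SVP in the gas phase and a barrier is counted from the separated molecules.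

Take the basis set on its own and ask what it alters. From B3LYP-D3(BJ)/def2-SVP to B3LYP-D3(BJ)/6-31G(d)//B3LYP-D3(BJ)/def2-SVP the barrier, counted from the separated molecules, moves by 0.9 kcal/mol: the two values count as about the same; both barriers are in electronic energy in the gas phase. The next question concerns B3LYP/def2-SVP, a level with the basis set of the geometry's own level. From B3LYP-D3(BJ)/def2-SVP to B3LYP/def2-SVP//B3LYP-D3(BJ)/def2-SVP the barrier, counted from the separated molecules, rises by 4.0 kcal/mol; both barriers are in electronic energy in the gas phase. Its partner on the other basis set is B3LYP/6-31G(d), and it needs the same check. From B3LYP-D3(BJ)/def2-SVP to B3LYP/6-31G(d)//B3LYP-D3(BJ)/def2-SVP the barrier, counted from the separated molecules, rises by 3.1 kcal/mol (this shift includes the effect of dropping the dispersion correction); both barriers are in electronic energy in the gas phase. One further name remains: what does ωB97X-D/def2-SVP do to the barrier? From B3LYP-D3(BJ)/def2-SVP to ωB97X-D/def2-SVP//B3LYP-D3(BJ)/def2-SVP the barrier, counted from the separated molecules, rises by 10.7 kcal/mol; both barriers are in electronic energy in the gas phase.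

Shifts alone leave a sceptic asking for the barriers themselves, level by level. The row opens with a barrier that comes to 3.4 kcal/mol in electronic energy above the separated molecules at B3LYP-D3(BJ)/def2-SVP in the gas phase. Beside it stands a barrier that comes to 2.5 kcal/mol in electronic energy above the separated molecules at B3LYP-D3(BJ)/6-31G(d)//B3LYP-D3(BJ)/def2-SVP in the gas phase. Then comes a barrier that comes to 7.4 kcal/mol in electronic energy above the separated molecules at B3LYP/def2-SVP//B3LYP-D3(BJ)/def2-SVP in the gas phase. Next is a barrier that comes to 6.5 kcal/mol in electronic energy above the separated molecules at B3LYP/6-31G(d)//B3LYP-D3(BJ)/def2-SVP in the gas phase. The row closes with a barrier that comes to 14.1 kcal/mol in electronic energy above the separated molecules at ωB97X-D/def2-SVP//B3LYP-D3(BJ)/def2-SVP in the gas phase.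

What remains to be known is the energy between the two sides of the step, and it needs the same care, taken in the same row of levels. The starting value is a reaction energy that comes to -23.6 kcal/mol in electronic energy between the separate, relaxed molecules of the two sides at B3LYP-D3(BJ)/def2-SVP in the gas phase. Beside it stands a reaction energy that comes to -22.5 kcal/mol in electronic energy between the separate, relaxed molecules of the two sides at B3LYP-D3(BJ)/6-31G(d)//B3LYP-D3(BJ)/def2-SVP in the gas phase. Then comes a reaction energy that comes to -22.7 kcal/mol in electronic energy between the separate, relaxed molecules of the two sides at B3LYP/def2-SVP//B3LYP-D3(BJ)/def2-SVP in the gas phase. Next is a reaction energy that comes to -21.6 kcal/mol in electronic energy between the separate, relaxed molecules of the two sides at B3LYP/6-31G(d)//B3LYP-D3(BJ)/def2-SVP in the gas phase. The row closes with a reaction energy that comes to -23.7 kcal/mol in electronic energy between the separate, relaxed molecules of the two sides at ωB97X-D/def2-SVP//B3LYP-D3(BJ)/def2-SVP in the gas phase.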